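`C[Si](C)(C)Cc1cc[c:1](-[c:8]2[n:5][o:9][c:2](=O)[o:7]2)s1`

Let us read the board as drawn. On the left stands a thiophene ring with a trimethylsilylmethyl group on one of the carbons next to sulfur. The other carbon next to sulfur is C1, and C1 carries C8, a carbon of the second ring. That second ring has five members: two carbons, two oxygens and a nitrogen. C8 has N5 and O7 as its neighbours in the ring, O9 sits on N5, and C2 lies between O9 and O7. C2 also bears a carbonyl oxygen.

Here is the step we want to think through: `C[Si](C)(C)Cc1cc[c:1](-[c:8]2[n:5][o:9][c:2](=O)[o:7]2)s1>>C[Si](C)(C)Cc1cc[c:1]([N:5]=[C:8]=[O:7])s1.O=[C:2]=[O:9]`. As drawn, from left to right, this step is a loss of carbon dioxide from a dioxazolone to an isocyanate (the Lossen type).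

We need one new bond and three broken ones: C1-N5 forms, while C1-C8, N5-O9 and C2-O7 break. The product keeps N5, C8 and O7 in a row on C1, and C2 departs with O9 as carbon dioxide.

From these structures the forecaster reasoned that N5-O9 would be the weak link and that its stretching would open the reaction. It reasoned that N5 would become electron-poor and that C1 would slide across to it from C8. The forecaster expected C2-O7 to give way only past the saddle point. C1-N5 should therefore change before C2-O7. The forecaster concluded that the path would run in two stages through a single transition state. The forecaster judged that this transition state would be central. The forecaster thought that the stability of carbon dioxide would offset the cost of cleaving N5-O9 and that donation from the thienyl group should lower the barrier further.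

Now we walk along the path. What follows is electronic energy at B3LYP-D3(BJ)/def2-SVP in the gas phase, with each barrier counted from the minimum at the reactant end of the path, wherever nothing else is named. Charges are IAO charges and bond orders are Wiberg bond orders in the IAO basis.

Let us put our finger on C1-N5 and on the ring bonds N5-O9 and C2-O7: once 3% of the stretch of the path in which the bonds change lies behind, the electronic energy at B3LYP-D3(BJ)/def2-SVP in the gas phase has come to 12.2 kcal/mol above the minimum at the reactant end of the path; C1-N5 measures 2.35 Å (bond order 0.02), C1-C8 measures 1.48 Å (1.03), N5-O9 measures 1.51 Å (0.91), C2-O7 measures 1.51 Å (0.83).

Where does the transition state lie? The transition state lies at 31% of the stretch of the path in which the bonds change. The climb to that saddle point comes out in the calculation as a 43.1 kcal/mol barrier at ωB97M-V/def2-TZVP//B3LYP-D3(BJ)/def2-SVP in the gas phase, in electronic energy, above the minimum at the reactant end of the path. For the path we are walking we have a 38.9 kcal/mol barrier at B3LYP-D3(BJ)/def2-SVP in the gas phase, in electronic energy, above the minimum at the reactant end of the path. The blind forecast of 29.0 kcal/mol for the barrier in electronic energy above the minimum at the reactant end of the path at B3LYP-D3(BJ)/def2-SVP in the gas phase turned out 9.9 kcal/mol too low.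

As for the position of that saddle point, the blind forecast that the transition state would be central holds: judged by how far the bond changes have come at the transition state, 43% on average (under 40% early, over 60% late), the transition state is central; the per cent of the stretch says where it lies on the way, which is another measure.

Do the bonds change together or one after the other? Along the path C2-O7 and N5-O9 change together. The blind forecast that C1-N5 would change before C2-O7 along the path does not hold: along the path C2-O7 changes before C1-N5. Then the shape of the path: the forecast that the path would run in two stages does not hold: the path runs in one stage. For the two bonds at C1, C1-N5 reaches half of its change at 52% of the stretch of the path in which the bonds change; C1-C8 reaches half of its change at 65% of that stretch.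

Now we look at C1-C8, the bond that ties the thiophene to the old ring, and at its partners: once 100% of the stretch of the path in which the bonds change lies behind, the electronic energy at B3LYP-D3(BJ)/def2-SVP in the gas phase has come to 14.8 kcal/mol below the minimum at the reactant end of the path; C1-N5 measures 1.43 Å (bond order 0.96), C1-C8 measures 2.06 Å (0.08), N5-O9 measures 2.77 Å (0.00), C2-O7 measures 2.57 Å (0.01). At 100% of that stretch the path is not yet at its end: the energy there lies 28.2 kcal/mol above the minimum at the product end of the path. The step as a whole has a -43.0 kcal/mol reaction energy at B3LYP-D3(BJ)/def2-SVP in the gas phase, in electronic energy, between the minima at the two ends of the path.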